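In `COC(OC)[C:3](=[C:10]=[O:5])[C:7](C)=[O:6].CO[C:2]#[CH:8]>>COC(OC)[c:3]1[c:10](=[O:5])[cH:8][c:2](OC)[o:6][c:7]1C`, C3 of the left-hand molecule carries three groups: a dimethoxymethyl group, the ketene carbon C10 with its oxygen O5, and the acetyl carbon C7 with its methyl group and its oxygen O6. The other molecule is a terminal alkyne, with a methoxy group on C2 and a hydrogen on C8. Two bonds form, O6-C2 and C10-C8, so the alkyne carbon that bears the methoxy group takes the acetyl oxygen, and the carbon that bears the hydrogen takes the ketene carbon. The new ring of the product has six atoms: O6, C7, C3, C10, C8 and C2. As drawn in that ring, C7-C3 rises to a double bond, while O6-C7 and C3-C10 each drop to a single bond and C2-C8 drops from a triple to a double bond. The step drawn here, read from left to right, is a [4+2] cycloaddition of an alpha-oxoketene with an alkyne to a 4H-pyran-4-one.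

Two questions are open. How high is the barrier to this step, and what is its reaction energy? And how far do these two numbers differ from one level of theory to another? The saddle point and the minima on both sides were optimised at B3LYP-D3(BJ)/def2-SVP in the gas phase, and every other level here is a single point on those structures. Energies are given in electronic energy at B3LYP-D3(BJ)/def2-SVP in the gas phase, unless something else is named, and a barrier is counted from the separated molecules. For the joining of the two molecules, the calculation gives a 6.3 kcal/mol barrier in electronic energy above the separated molecules at B3LYP-D3(BJ)/def2-SVP in the gas phase. The step as a whole comes with a -76.3 kcal/mol reaction energy in electronic energy between the separate, relaxed molecules of the two sides at B3LYP-D3(BJ)/def2-SVP in the gas phase.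

What do the same structures give with another functional and a new basis set? The first single point yields a 12.2 kcal/mol barrier in electronic energy above the separated molecules at M06-2X/6-311+G(d,p)//B3LYP-D3(BJ)/def2-SVP in the gas phase. For the whole step it yields a -70.1 kcal/mol reaction energy in electronic energy between the separate, relaxed molecules of the two sides at M06-2X/6-311+G(d,p)//B3LYP-D3(BJ)/def2-SVP in the gas phase. Going from B3LYP-D3(BJ)/def2-SVP to M06-2X/6-311+G(d,p)//B3LYP-D3(BJ)/def2-SVP, in electronic energy in the gas phase, raises the barrier, counted from the separated molecules, by 5.9 kcal/mol.

The second single point keeps that functional and exchanges the basis set. Here the step has a 13.6 kcal/mol barrier in electronic energy above the separated molecules at M06-2X/def2-TZVP//B3LYP-D3(BJ)/def2-SVP in the gas phase. Its overall balance is a -70.8 kcal/mol reaction energy in electronic energy between the separate, relaxed molecules of the two sides at M06-2X/def2-TZVP//B3LYP-D3(BJ)/def2-SVP in the gas phase. Going from B3LYP-D3(BJ)/def2-SVP to M06-2X/def2-TZVP//B3LYP-D3(BJ)/def2-SVP, in electronic energy in the gas phase, raises the barrier, counted from the separated molecules, by 7.3 kcal/mol.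

The third single point takes a different functional again, now with the basis set of the optimisation. The saddle point then stands at a 5.8 kcal/mol barrier in electronic energy above the separated molecules at PBE0-D3(BJ)/def2-SVP//B3LYP-D3(BJ)/def2-SVP in the gas phase. The step as a whole comes with a -84.3 kcal/mol reaction energy in electronic energy between the separate, relaxed molecules of the two sides at PBE0-D3(BJ)/def2-SVP//B3LYP-D3(BJ)/def2-SVP in the gas phase. Going from B3LYP-D3(BJ)/def2-SVP to PBE0-D3(BJ)/def2-SVP//B3LYP-D3(BJ)/def2-SVP, in electronic energy in the gas phase, moves the barrier, counted from the separated molecules, by 0.5 kcal/mol, which counts as about the same.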